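In `C[C:5](C)(c1ccc(Br)cc1)[C:8](=[O:1])[N-:4][Br:9]>>C[C:5](C)(c1ccc(Br)cc1)[N:4]=[C:8]=[O:1].[Br-:9]`, C5-N4 forms, C5-C8 breaks and N4-Br9 breaks, while C8-N4 rises to a double bond. As drawn, from left to right, this step is a Hofmann rearrangement of an N-haloamide anion to an isocyanate and a halide ion.

As drawn, C5 carries two methyl groups and a bromophenyl ring, and it moves from C8 to N4. The formal negative charge stands on N4 on the left and on the bromide ion on the right. C8 ends with double bonds to N4 and to O1.

One saddle point joins these two ends. How high is it? Is there one answer, or does the number depend on the kind of energy, the level of theory and the medium?

A number needs a convention before it means anything. What follows is electronic energy at ωB97M-V/def2-TZVP on geometries from B3LYP-D3(BJ)/ma-def2-SVP (with p functions on hydrogen) in a conductor-like polarizable continuum model of water, with each barrier counted from the reactant at its lowest located minimum, wherever nothing else is named; the geometries were optimised in that medium too. For this step the calculation finds a barrier of 21.5 kcal/mol in electronic energy above the reactant at its lowest located minimum at ωB97M-V/def2-TZVP//B3LYP-D3(BJ)/ma-def2-SVP (with p functions on hydrogen) in a conductor-like polarizable continuum model of water.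

Start with the kind of energy. Counting zero-point energy gives a barrier of 19.7 kcal/mol in electronic energy with zero-point energy above the reactant at its lowest located minimum at ωB97M-V/def2-TZVP//B3LYP-D3(BJ)/ma-def2-SVP (with p functions on hydrogen) in a conductor-like polarizable continuum model of water. Enthalpy is the next kind, with a barrier of 20.1 kcal/mol in enthalpy above the reactant at its lowest located minimum at ωB97M-V/def2-TZVP//B3LYP-D3(BJ)/ma-def2-SVP (with p functions on hydrogen) in a conductor-like polarizable continuum model of water.

The free energy of activation is the free energy difference between the saddle point and the reactant, the quantity that enters the rate constant in transition state theory. For free energy the calculation has a barrier of 18.8 kcal/mol in free energy (harmonic, 1 atm) above the reactant at its lowest located minimum at ωB97M-V/def2-TZVP//B3LYP-D3(BJ)/ma-def2-SVP (with p functions on hydrogen) in a conductor-like polarizable continuum model of water. The low modes can be handled by another treatment, and then the step shows a barrier of 19.1 kcal/mol in free energy (low modes after Grimme, 1 atm) above the reactant at its lowest located minimum at ωB97M-V/def2-TZVP//B3LYP-D3(BJ)/ma-def2-SVP (with p functions on hydrogen) in a conductor-like polarizable continuum model of water.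

What does the standard state do? The harmonic treatment gives a barrier of 18.8 kcal/mol in free energy (harmonic, 1 M) above the reactant at its lowest located minimum at ωB97M-V/def2-TZVP//B3LYP-D3(BJ)/ma-def2-SVP (with p functions on hydrogen) in a conductor-like polarizable continuum model of water, and the low-mode treatment gives a barrier of 19.1 kcal/mol in free energy (low modes after Grimme, 1 M) above the reactant at its lowest located minimum at ωB97M-V/def2-TZVP//B3LYP-D3(BJ)/ma-def2-SVP (with p functions on hydrogen) in a conductor-like polarizable continuum model of water.

The same moves between kinds can be asked of the level on which the geometries were made. The barrier, counted from the reactant at its lowest located minimum, falls by 1.8 kcal/mol when electronic energy with zero-point energy takes the place of electronic energy at B3LYP-D3(BJ)/ma-def2-SVP (with p functions on hydrogen) in a conductor-like polarizable continuum model of water. Going on to free energy, the barrier, counted from the reactant at its lowest located minimum, falls by 2.7 kcal/mol when free energy (harmonic, 1 atm) takes the place of electronic energy at B3LYP-D3(BJ)/ma-def2-SVP (with p functions on hydrogen) in a conductor-like polarizable continuum model of water.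

How does the electronic barrier move when the structures stay and the level of theory is exchanged? Keeping the structures of the saddle point and of the minima on both sides as B3LYP-D3(BJ)/ma-def2-SVP (with p functions on hydrogen) gave them, the barrier in electronic energy above the reactant at its lowest located minimum in a conductor-like polarizable continuum model of water is 15.1 kcal/mol at B3LYP-D3(BJ)/ma-def2-SVP (with p functions on hydrogen), 13.7 kcal/mol at B3LYP-D3(BJ)/def2-TZVP, 20.6 kcal/mol at M06-2X/def2-TZVP, 17.9 kcal/mol at PBE0-D3(BJ)/def2-TZVP and 21.5 kcal/mol at ωB97M-V/def2-TZVP.

What does the medium do to the barrier? Three media can be taken in turn. Going from the gas phase to a conductor-like polarizable continuum model of dichloromethane at B3LYP-D3(BJ)/ma-def2-SVP (with p functions on hydrogen), both on the geometries optimised in a conductor-like polarizable continuum model of water, in electronic energy, lowers the barrier, counted from the reactant at its lowest located minimum, by 2.9 kcal/mol. For the next medium, going from the gas phase to a conductor-like polarizable continuum model of acetonitrile at B3LYP-D3(BJ)/ma-def2-SVP (with p functions on hydrogen), both on the geometries optimised in a conductor-like polarizable continuum model of water, in electronic energy, lowers the barrier, counted from the reactant at its lowest located minimum, by 3.5 kcal/mol. And for the third, going from the gas phase to a conductor-like polarizable continuum model of water at B3LYP-D3(BJ)/ma-def2-SVP (with p functions on hydrogen), both on the geometries optimised in a conductor-like polarizable continuum model of water, in electronic energy, lowers the barrier, counted from the reactant at its lowest located minimum, by 3.7 kcal/mol.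

Where does the step lead once the saddle point lies behind it?

The step has a reaction energy that comes to -46.6 kcal/mol in electronic energy between the minima at the two ends of the path at B3LYP-D3(BJ)/ma-def2-SVP (with p functions on hydrogen) in a conductor-like polarizable continuum model of water. The path has a reaction energy that comes to -43.9 kcal/mol in electronic energy between the minima at the two ends of the path at ωB97M-V/def2-TZVP//B3LYP-D3(BJ)/ma-def2-SVP (with p functions on hydrogen) in a conductor-like polarizable continuum model of water.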